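Which groups sit on or next to the reacting atoms in `COC(=O)c1ccc(-[n:8]2[n:4][c:5](C)[o:2][c:6]2=O)cc1>>COC(=O)c1ccc([N-:8][N+:4]#[C:5]C)cc1.O=[C:6]=[O:2]`? N8 carries a benzene ring, and at the para position of that ring stands a methyl ester group. C5 carries a methyl group. C6 carries a carbonyl oxygen outside the ring. N4 and O2 carry no group: each is bonded to its two ring neighbours alone.

What holds these atoms together? The drawn reactant has a five-membered ring of two nitrogen atoms, two carbon atoms and one oxygen atom. Going round it, N8 is bonded to N4, N4 to C5, C5 to O2, O2 to C6, and C6 to N8. Written with localised bonds, the ring has one double bond, between N4 and C5.

The step drawn here, read from left to right, is a loss of carbon dioxide from a 1,3,4-oxadiazol-2(3H)-one to a nitrile imine.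

Which bonds break? Two do, C5-O2 and N8-C6, and both are bonds of the ring. No bond forms between atoms that were apart in the reactant. With these two bonds broken, the ring is open and the molecule is in two pieces. One piece is made of C6, O2 and the carbonyl oxygen. The other holds everything else.

What becomes of the small piece? C6-O2 rises to a double bond. C6 already had a double bond to the carbonyl oxygen, so it now stands between two doubly bonded oxygen atoms, and that piece is carbon dioxide, `O=C=O`.

What becomes of the large piece? C5-N4 rises to a triple bond. N8 and N4 stay bonded to each other, and the open chain `C[C:5]#[N+:4][N-:8]c1ccc(C(=O)OC)cc1` runs from the methyl group through C5 and N4 to N8 and on to the benzene ring. As drawn, N4 bears a formal positive charge and N8 a formal negative charge, and the two cancel, as both sides of the arrow are neutral.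

Which groups stay as they were? The methyl group is still on C5, the benzene ring is still on N8, and the methyl ester group is still at the para position of that ring.

At B3LYP-D3(BJ)/def2-SVP in the gas phase: electronic energies, counted from the minimum at the reactant end of the path; a bond's progress is the share made of its change in Wiberg bond order between the path's two ends. The step has a barrier of 53.5 kcal/mol and a reaction energy of +37.1 kcal/mol. At the saddle point C5-O2 measures 2.27 Å (bond order 0.16) and N8-C6 measures 1.78 Å (bond order 0.52).

At the saddle point the two breaking bonds have come 70% of their way on the mean; its class, 44 steps computed alike, has a median of 70%, with eight of ten from 68% to 70%: this step lies at the upper edge of that span, within a point of its end. Up to a reaction energy of +37.1 kcal/mol, their median, these steps make up the less uphill half, with saddle points at a median of 70%; the other half at 70%: within a point of each other: in this class the two halves do not part; this step is of the less uphill half. Its class beside two others computed alike, in the order of their median reaction energies; each gives that median and the median of how far the bonds have come at the saddle points: a 1,3-dipolar cycloaddition of an azide to an alkyne, 153 steps: -66.5 kcal/mol, 22%; a 6 pi electrocyclic ring closure, 174 steps: -22.7 kcal/mol, 40%; this step's class, 44 steps: +37.1 kcal/mol, 70%.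

Of every 100 steps of this step's class 98 have the bond in C5-O2's place further along at the saddle point, 0 the one in N8-C6's place, and in 2 the two are level or no call can be made; in this step C5-O2 is the further along. A next step of this step's class has 2 points to allow for around the class's median: eight of ten or more of its steps keep within that.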